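The forecaster could see the structures and the bonds that change, along with the level and the medium. It could see no length, no bond order and no energy from the calculation. The step as drawn is `CC[CH2:6][C@H:8](CC)[O:5][C:2](SC)=[S:3]>>CC/[CH:6]=[CH:8]/CC.CS[C:2](=[O:5])[SH:3]`.

As drawn, from left to right, this step is a Chugaev elimination.

What do the structures show? In the reactant `CC[CH2:6][C@H:8](CC)[O:5][C:2](=[S:3])SC`, C8 carries an ethyl group and O5, and O5 is joined to C2. C2 carries S3 by a double bond and also a methylthio group. The neighbouring carbon C6 carries an ethyl group and H6. H6-S3 forms, and H6-C6 and C8-O5 break. C6-C8 rises to a double bond, O5-C2 rises to a double bond and C2-S3 drops to a single bond. H6, C6, C8, O5, C2 and S3 form a ring of six atoms.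

How high a barrier did the structures suggest? The forecaster reasoned that S3 would be a soft acceptor for H6. It argued that the change from thiocarbonyl to carbonyl at C2 would supply a strong driving force. It thought that the alkyl groups would stabilise partial positive character at C8. The forecaster concluded that this step should be easier than a simple ester pyrolysis.

What shape should the transition state have? The forecaster expected H6 to lie roughly midway between C6 and S3, with H6-C6 clearly stretched. It expected C8-O5 to be substantially elongated and still partly intact. The forecaster judged that bond breaking would be advanced and that the new double bond would be partly formed. It concluded that the transition state would be central.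

What happens to the bond that H6 leaves? The path starts with H6-C6 measuring 1.10 Å at the reactant end of the path and reaches H6-C6 measuring 1.22 Å at the transition state. The forecast of 1.35 Å for H6-C6 is 0.13 Å longer than the calculated value.

What about the carbon-oxygen bond? The optimised structures have C8-O5 measuring 1.46 Å at the reactant end of the path and then C8-O5 measuring 2.15 Å at the transition state. The forecast of 1.95 Å for C8-O5 is 0.20 Å shorter than the calculated value.

On the sulfur side, the calculation has H6-S3 measuring 1.86 Å, and the path ends with H6-S3 measuring 1.35 Å at the product end of the path.

Now for the look of the transition state. By bond order is meant the Wiberg bond order in the IAO basis, by charge the IAO charge, at B3LYP-D3(BJ)/def2-SVP. The three bonds drawn as forming or breaking appear as H6-S3 with a bond order of 0.28 at the transition state, H6-C6 with a bond order of 0.61 and C8-O5 with a bond order of 0.25. The other bonds of the ring appear as C6-C8 with a bond order of 1.30, O5-C2 with a bond order of 1.54 and C2-S3 with a bond order of 1.28.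

How far has each bond come? H6-S3 has covered 28% of the way to its product bond order, and H6-C6 has covered 34% of the way to its product bond order. C8-O5 has covered 71% of the way to its product bond order. On average the three forming and breaking bonds stand at 44% of their change in bond order, and the calculation gives a synchronicity of 0.70 at the transition state. The blind forecast that the transition state would be central holds: the transition state is central. C8-O5 is further along than H6-C6 at the transition state, and the path has a single stage.

What does the step cost? Energies are given in electronic energy with zero-point energy at ωB97M-V/def2-TZVP//B3LYP-D3(BJ)/def2-SVP in the gas phase and a barrier is counted from the reactant at its lowest located minimum, unless something else is named. Between the two sides of the step stands a reaction energy of 9.2 kcal/mol in electronic energy with zero-point energy between the separate, relaxed molecules of the two sides at ωB97M-V/def2-TZVP//B3LYP-D3(BJ)/def2-SVP in the gas phase.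

For the climb itself, the barrier in electronic energy with zero-point energy above the reactant at its lowest located minimum in the gas phase, always with the saddle point and the minima on both sides as optimised at B3LYP-D3(BJ)/def2-SVP, comes to 30.4 kcal/mol at B3LYP-D3(BJ)/def2-SVP, 37.4 kcal/mol at M06-2X/6-311+G(d,p), 40.5 kcal/mol at M06-2X/6-31G(d), 34.6 kcal/mol at ωB97X-D/6-311+G(d,p) and 37.0 kcal/mol at ωB97M-V/def2-TZVP. The blind forecast of 33.0 kcal/mol for the barrier in electronic energy with zero-point energy above the reactant at its lowest located minimum at ωB97M-V/def2-TZVP//B3LYP-D3(BJ)/def2-SVP in the gas phase lies 4.0 kcal/mol under the calculated value.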